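`C[Si](C)(C)O[C:4]1=[C:2](C)[CH2:8]S[CH2:1]1>>C[Si](C)(C)O[c:4]1[c:2](C)[cH:8]s[cH:1]1.[H][H]`

`C[C:2]1=[C:4](c2cccc(C#N)c2)[CH2:1]S[CH2:8]1>>C[c:2]1[c:4](-c2cccc(C#N)c2)[cH:1]s[cH:8]1.[H][H]`

The two reactions shown share their class: either one, taken from left to right as drawn, is a loss of dihydrogen from a five-membered ring (a 1,4-elimination across the ring).

Same in both the trimethylsiloxy member and the 3-cyanophenyl member: the left-hand side is one molecule, a five-membered ring of sulfur and four carbons, in which C1 and C8 each stand next to sulfur and carry two hydrogens. The right-hand side is two molecules: dihydrogen and the ring again, now with one hydrogen each on C1 and C8. H1-H8 forms. H1-C1 breaks, and C8-H8 breaks. Draw the product ring with alternating bonds: C4-C2 drops to a single bond, and C1-C4 and C2-C8 each rise to a double bond. The one changed group sits on C4, on both sides of the arrow. In the trimethylsiloxy member it is the trimethylsiloxy group, bonded to C4 through oxygen. In the 3-cyanophenyl member it is the 3-cyanophenyl group, bonded to C4 through a carbon of its phenyl ring. That puts the group on an atom of C1-C4 and C4-C2, next to C1, the carbon of the broken H1-C1 bond, and two bonds from C8 by way of C2.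

The reaction energies compared are electronic ones, from the single level B3LYP-D3(BJ)/def2-SVP; which member has the lower, that is the more negative, reaction energy is said only for differences above 1.0 kcal/mol; either member's reaction energy is a difference between the separate, relaxed molecules of the two sides: right-hand side less left-hand side; the structures of reactants and products were optimised once, in the gas phase, and both media use them. In the gas phase the trimethylsiloxy member shows a reaction energy of 17.6 kcal/mol, the 3-cyanophenyl member one of 16.0 kcal/mol, so that the 3-cyanophenyl member lies 1.6 kcal/mol lower. Taken in a conductor-like polarizable continuum model of toluene, the reaction energy is 17.7 kcal/mol in the trimethylsiloxy member's case and 16.3 kcal/mol in the 3-cyanophenyl member's, so that the 3-cyanophenyl member lies 1.4 kcal/mol lower. The 3-cyanophenyl member's reaction energy less the trimethylsiloxy member's equals the energy of an exchange on paper, in which the 3-cyanophenyl member's reaction runs forwards and the trimethylsiloxy member's backwards. Between the gas phase and the conductor-like model of toluene the shifts in reaction energy are +0.1 kcal/mol for the trimethylsiloxy member, +0.3 kcal/mol for the 3-cyanophenyl member; the difference reads -1.6 kcal/mol in the gas phase and -1.4 kcal/mol in the conductor-like model of toluene and so changes by 0.2 kcal/mol. Within the class (247 counted pairs from 215 reactions), by size, reaction energies shift by 0.6 kcal/mol in the median and differences change by 0.1 kcal/mol; eight in ten differences change by no more than 0.2 kcal/mol; a lower member is named in the gas phase in 97 pairs; in the conductor-like model of toluene that member stays lower in 94, gives way in none, and the call is too close in 3; this pair was itself counted for the class. If a pair is a new one of this class, the difference in the gas phase is kept as the estimate in the conductor-like model of toluene, with 0.2 kcal/mol either way covering eight cases out of ten; the lower member stays the lower in 94 of 97 pairs that can be ranked; single reaction energies are shifted at least twice as much, 0.6 kcal/mol against 0.1 kcal/mol in the median; what is measured is the change of medium, not the error of the continuum model. This pair: a change of 0.2 kcal/mol in the difference, within the 0.2 kcal/mol that covers eight pairs in ten; the 3-cyanophenyl member stays the lower member, in the gas phase and in the conductor-like model of toluene.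

How often such an estimate holds was counted on some computed cases of the class; for further cases it may hold less often.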